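What sits on the reacting atoms of `C[C:5](=[CH2:6])[O:3][CH2:9]/[CH:7]=[CH:1]/c1cccc(C#N)c1`? C5 carries a methyl group and the ether oxygen O3, and its double bond runs to C6, a bare methylene end. O3 is joined on its other side to C9, a second methylene, and C9 is joined to C7. C7 is a plain alkene carbon with one hydrogen, double-bonded to C1. C1 bears the aryl ring, which holds a cyano group meta to the point of attachment, and that ring stands trans to C9 across the C7-C1 double bond.

Which bonds change? The atoms C6, C5, O3, C9, C7 and C1 lie in one chain, so the two ends of the chain can reach each other. C6-C1 forms and O3-C9 breaks. As drawn, C5-O3 rises to a double bond and C9-C7 rises to a double bond, while C6-C5 drops to a single bond and C7-C1 drops to a single bond.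

Both paths share these bonds. The fork lies in the shape of the ring of six atoms at the saddle point, and the paths go by the names chair and boat. The chair path is drawn `C[C:5](=[CH2:6])[O:3][CH2:9]/[CH:7]=[CH:1]/c1cccc(C#N)c1>>C[C:5]([CH2:6][C@H:1](c1cccc(C#N)c1)[CH:7]=[CH2:9])=[O:3]` and the boat path `C[C:5](=[CH2:6])[O:3][CH2:9]/[CH:7]=[CH:1]/c1cccc(C#N)c1>>C[C:5]([CH2:6][C@@H:1](c1cccc(C#N)c1)[CH:7]=[CH2:9])=[O:3]`. They end in products that are drawn as mirror images, `C=C[C@H](CC(C)=O)c1cccc(C#N)c1` and `C=C[C@@H](CC(C)=O)c1cccc(C#N)c1`, but the reactant is achiral, so each path gives both enantiomers.

Which of the two shapes should give the lower barrier? The forecaster reasoned that the groups on the reacting atoms would bias neither shape strongly. The forecaster thought that the cyano group would touch both transition states nearly alike. The forecaster judged that the six-membered array itself would decide the order. In a boat the two partial pi systems would be eclipsed, and filled orbitals would repel each other across the ring. A staggered chair should avoid this repulsion. The forecaster thought that the aryl group might help the boat but would leave the order unchanged. The forecaster expected that the chair path would have the lower barrier, and it guessed a definite gap between the two.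

Unless something else is named, barriers are counted from the reactant at its lowest located minimum and given in electronic energy, in the gas phase, at ωB97M-V/def2-TZVP//B3LYP-D3(BJ)/def2-SVP. On the order of the two paths, the blind forecast that the chair path would have the lower barrier holds: the barrier in electronic energy above the reactant at its lowest located minimum at ωB97M-V/def2-TZVP//B3LYP-D3(BJ)/def2-SVP in the gas phase on the chair path, 32.7 kcal/mol, is lower than that on the boat path, 35.6 kcal/mol. The blind forecast of 4.0 kcal/mol for the gap by which the chair path would lie below the other, both barriers taken in electronic energy above the reactant at its lowest located minimum at ωB97M-V/def2-TZVP//B3LYP-D3(BJ)/def2-SVP in the gas phase, came out 1.1 kcal/mol too large, which counts as a hit.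

How do the two paths stand side by side? In the calculation, the barrier in electronic energy above the reactant at its lowest located minimum at ωB97M-V/def2-TZVP//B3LYP-D3(BJ)/def2-SVP in the gas phase of the boat path lies 2.9 kcal/mol above that of the chair path, and the chair path is favoured over the boat path, of the paths computed. And the product end? The reaction energy in electronic energy between the reactant and the product, each at its lowest located minimum at ωB97M-V/def2-TZVP//B3LYP-D3(BJ)/def2-SVP in the gas phase on the chair path, -17.3 kcal/mol, and that on the boat path, -17.3 kcal/mol, are about the same.

How far have the bonds come at each saddle point? Charges are IAO charges and bond orders are Wiberg bond orders in the IAO basis, at B3LYP-D3(BJ)/def2-SVP. The chair saddle point shows lengths of 2.36 Å for C6-C1 and 1.96 Å for O3-C9 at the chair transition state, and there O3-C9 is further along than C6-C1 at the chair transition state. The boat saddle point shows lengths of 2.43 Å for C6-C1 and 2.00 Å for O3-C9 at the boat transition state, and there O3-C9 is further along than C6-C1 at the boat transition state. The transition state is central in both paths, and the two paths are about the same in the charge on C6, the charge on O3, the charge on C9 and the charge on C1, all at the transition state.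

What remains to tell the two saddle points apart are the lengths, one bond at a time. O3-C9 at the boat transition state, 2.00 Å, is longer than that bond at the chair transition state, 1.96 Å. C6-C1 at the chair transition state, 2.36 Å, is shorter than that bond at the boat transition state, 2.43 Å. Does the C6-C1 distance at the transition state go along with the barrier? In this pair the lower barrier in electronic energy above the reactant at its lowest located minimum at ωB97M-V/def2-TZVP//B3LYP-D3(BJ)/def2-SVP in the gas phase goes with the shorter C6-C1 distance at the transition state.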